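`[CoH:5]<-1(<-[C-:2]#[O+])(<-[C-]#[O+])(<-[CH:3](=[CH2:4]1)Cc1ccc(OC(=O)c2ccncc2)c(c1)OC)<-[C-]#[O+]`

The organic partner, the isonicotinate ester of eugenol, sits side-on on cobalt through its terminal alkene C3-C4, and the same cobalt, Co5, carries the hydride H5. The step for this eugenol ester runs as drawn: `[CoH:5]<-1(<-[C-:2]#[O+])(<-[C-]#[O+])(<-[CH:3](=[CH2:4]1)Cc1ccc(OC(=O)c2ccncc2)c(c1)OC)<-[C-]#[O+]>>[Co:5](<-[C-]#[O+])([CH2:4][CH2:3]Cc1cc(c(cc1)OC(c1ccncc1)=O)OC)(<-[C-:2]#[O+])<-[C-]#[O+]`

What happens here is a hydride shift from cobalt to the inner carbon of a bound alkene. At the start Co5 carries three carbon monoxide ligands. A methylene links C3 to the aryl ring, which carries the methoxy group and the ester. The drawn end is a cobalt alkyl, with C4 bonded to Co5. C3-H5 forms, and Co5-H5 and Co5-C3 pass into an agostic contact. Both energies and geometries stem from OrbMol v2, a neural network potential; OrbMol v2 approximates ωB97M-V/def2-TZVPD, and a small network trained at that level on like steps corrected energies and geometries alike. At the start the alkene is already lined up with the bond from Co5 to H5. At the start C2 stands opposite H5 on Co5, and at the end it stands beside H5.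

The forecaster had the drawing, the kind of step, the method and a note on the starting form, but no number. The forecaster reasoned that little reorganisation was needed, since H5 only had to slide a short way onto C3 while C4 tightened its bond to Co5. It judged that hydrogen moves easily, its spherical orbital bonding in several directions at once, and it expected an early-to-middle, four-centred, kite-like saddle. It expected a small barrier, raised a little by H5 going to the substituted carbon C3, and it judged the distant ester, pyridine and methoxy groups to have almost no effect. It reasoned that C2 pulled moderately on the hydride and kept that bond labile, and that an agostic contact from a carbon-hydrogen bond near C3 partly filled the vacant site as H5 left. The forecaster weighed a metal-hydrogen bond and alkene pi bonding against a carbon-hydrogen bond and a metal-alkyl bond, and with an unsaturated product it expected only moderate exothermicity. At the saddle it expected Co5-H5 to be only a little stretched and C3-H5 still long.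

Gas-phase electronic energy is meant, counted from the starting form. The calculation gave a barrier of 1.0 kcal/mol, along with an activation barrier of 7.1 kcal/mol for the way back. The barrier is that of a single starting conformer. The guess for the barrier, 5.0 kcal/mol, proved 4.0 kcal/mol too high. The end lies 6.1 kcal/mol below the start, and the forecast of -8.0 kcal/mol for the end minus the start lay 1.9 kcal/mol too low.

The lengths trace the hydrogen on its way. At the saddle point C3-H5 is 1.64 Å, in the second minimum 1.17 Å; on C3-H5 at the transition state the forecaster named 1.70 Å, which is 0.06 Å too long. Co5-H5 runs from 1.48 Å in the first minimum to 1.50 Å in the transition structure and to 1.73 Å in the second minimum; for Co5-H5 at the saddle the forecast came to 1.55 Å, 0.05 Å too long. Co5-C3 is 2.23 Å in the first minimum, 2.14 Å in the transition state and 2.22 Å in the second minimum. At the transition state C3-C4 measures 1.40 Å; it is 1.36 Å in the first minimum and 1.50 Å in the second minimum, and at the transition state Co5-C4 is 2.07 Å, in the second minimum 1.97 Å. The angle Co5-H5-C3 is 86° at the transition state, and at the transition state the angle C4-Co5-H5 comes to 89°. At the end H5 and C3 are held by Co5 in an agostic contact that is not drawn.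

One barrier of the step, forward or back, lies near the error of the method. One arrangement of the ligands was computed, and no other reactive group of the molecule was tested. The complex was taken as a singlet throughout, and electronic energies hold no zero-point energy, while a hydrogen moves in this step. The calculation did not choose which carbon ends on cobalt; the drawing set it.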